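`CC(C)(OC(F)(F)F)[C:6]#[CH:9].C1CO[BH:3]O1>>CC(C)(OC(F)(F)F)/[CH:6]=[CH:9]/[B:3]1OCCO1`

`CC(C)(C(F)(F)F)[C:6]#[CH:9].C1CO[BH:3]O1>>CC(C)(C(F)(F)F)/[CH:6]=[CH:9]/[B:3]1OCCO1`

The two reactions drawn here belong to one class: read from left to right, each is a hydroboration of an alkyne by a free monomeric borane, boron and hydrogen adding to one side over four centres.

The trifluoromethoxy member and the trifluoromethyl member differ in one group: the alkyne of the trifluoromethoxy member carries a trifluoromethoxy group, bonded through its oxygen, and the alkyne of the trifluoromethyl member carries a trifluoromethyl group, bonded through its carbon. Everything else in the two drawings is the same. Each alkyne is terminal: C9 carries one hydrogen and is triple-bonded to C6, and C6 is bonded to a saturated carbon that bears two methyl groups and the group that is changed. The second partner, the same in both reactions, is a cyclic borane, a five-membered ring of one boron atom, two oxygen atoms and two methylene carbons. Its boron, B3, is bonded to both ring oxygens and carries the hydrogen H3. In both reactions C9-B3 forms, C6-H3 forms and B3-H3 breaks; C9-C6, drawn triple in the alkyne, is drawn double in the product. The changed group stands on the saturated carbon next to C6, an atom that gains a bond; that saturated carbon is itself no reacting atom. Each product is an alkene with the intact boron ring on C9 and, on C6, H3 and the saturated carbon with its substituents; the boron ring and the saturated carbon are drawn trans across C9-C6.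

Either member's barrier starts from the separated molecules; the energies in both media rest on the geometries optimised in the gas phase; which barrier is the lower is said only for gaps over 1.0 kcal/mol; the kind of energy and the level stay the same throughout: electronic energy, at B3LYP-D3(BJ)/def2-SVP.

The trifluoromethoxy member comes to a barrier of 32.8 kcal/mol in the gas phase, the trifluoromethyl member to one of 31.4 kcal/mol: the trifluoromethyl member has the lower barrier, by 1.4 kcal/mol.

In a conductor-like polarizable continuum model of acetonitrile, the trifluoromethoxy member has a barrier of 32.9 kcal/mol and the trifluoromethyl member one of 31.2 kcal/mol, a gap of 1.7 kcal/mol with the trifluoromethyl member as the lower.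

From the gas phase to the conductor-like model of acetonitrile the trifluoromethoxy member's barrier moves by +0.1 kcal/mol and the trifluoromethyl member's by -0.2 kcal/mol; with its sign, as the trifluoromethyl member's barrier less the trifluoromethoxy member's, the gap reads -1.4 kcal/mol and then -1.7 kcal/mol: a move of 0.3 kcal/mol.

Over 37 counted pairs, made of 43 reactions of this class, barriers move by 1.0 kcal/mol in the median, gaps by 0.5 kcal/mol, each taken without its sign; in eight of ten pairs the gap moves by 1.3 kcal/mol at most; the order that is called in the gas phase, in 30 pairs, stands in the conductor-like model of acetonitrile in 30, is turned round in none and is too close to call in none; this pair is one of those counted.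

When a further pair of the class is taken up, take the gap in the gas phase as the estimate of the gap in the conductor-like model of acetonitrile, usually to within 1.3 kcal/mol; against a gap's 0.5 kcal/mol, a barrier's own median move is 1.0 kcal/mol: twice as much or more; what is counted is what the change of medium does to a pair's gap, not the error of the continuum model.

Worked on this pair: a move of 0.3 kcal/mol, within the allowance of 1.3 kcal/mol; and the order stands: the lower barrier is the trifluoromethyl member's in the gas phase and in the conductor-like model of acetonitrile.

How often such an estimate holds was counted on some computed cases of the class; for further cases it may hold less often.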